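`[Pd+:4]([C@@H:5]([CH2:3]c1c(C)cc(Nc2nc(C(NCCCOC(C)C)=O)cs2)cc1)C(=O)OC)(<-[P:1](C)(C)C)<-[P:6](C)(C)C>>[PdH+:4]<-1(<-[CH:5](C(=O)OC)=[CH:3]1c1ccc(Nc2scc(C(NCCCOC(C)C)=O)n2)cc1C)(<-[P:6](C)(C)C)<-[P:1](C)(C)C` The walk along this drawing begins at the isopropyl ether, whose oxygen carries a propyl chain ending at an amide nitrogen. The amide carbonyl sits on a thiazole ring, and an amino link joins that ring, at the carbon between its sulfur and nitrogen, to a benzene ring. This benzene ring has a methyl group beside the carbon that bears C3, and the amino link stands opposite that carbon. C3 is a benzylic carbon with H3 and a second hydrogen, and it is bonded to C5. C5 carries a methyl ester and a hydrogen, and the C5-Pd4 bond brings the walk to the metal. Both energies and geometries were computed with a neural network potential, OrbMol v2. In the starting complex Pd4 bears two trimethylphosphine ligands. As drawn, the step is a beta-hydride elimination at cationic palladium. By the drawing, Pd4-H3 forms, and C3-H3 breaks; C3 joins Pd4 as part of the bound alkene. The whole holds a single positive charge overall, and no counterion was included.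

The drawing leaves several matters open. Does H3 already reach toward the metal before the step begins? At the start H3 and C3 are held by Pd4 in an agostic contact that is not drawn. Which atoms stand across the metal from each other? At the start C5 stands across Pd4 from P6, at the end the former H3 from P1; rearranged forms were not computed. How do the ester and the aryl group lie along the new alkene? The bound alkene ends with its two groups on opposite sides of the double bond.

How far has H3 travelled at the transition state? At the start C3-H3 is 1.19 Å, at the transition state 1.70 Å, and at the transition state Pd4-H3 is 1.59 Å, at the end 1.56 Å. Pd4-C3 is 2.36 Å at the start and 2.32 Å in the transition state. How does the carbon framework respond? At the saddle point C5-C3 measures 1.41 Å; it is 1.49 Å at the start and 1.37 Å at the end. What happens to the remaining bonds on the metal? At the start Pd4-C5 is 2.05 Å, at the saddle point 2.16 Å, at the end 2.29 Å. Pd4-P6 moves from 2.36 Å at the start to 2.30 Å at the saddle and to 2.26 Å at the end, and Pd4-P1 passes from 2.26 Å through 2.36 Å at the saddle point to 2.40 Å.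

What does this path cost in energy? OrbMol v2 was fitted to ωB97M-V/def2-TZVPD, and a small network taught at that level on like steps corrected the electronic energies. Zero-point energy is not part of the electronic energies, and a hydrogen moves in this step. The zero is the starting form, with gas-phase electronic energy. An activation barrier of 4.4 kcal/mol separates the start from the saddle point. The path began from one starting conformer. Counted from the start, the final form is 2.0 kcal/mol higher. One barrier of the step, forward or back, lies near the method's error.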